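`COC(=O)C[C:2](=[O:7])[SiH3:5]`

You have one bond to make and one to break, and their labels are Si5-O7 and Si5-C2: `COC(=O)C[C:2](=[O:7])[SiH3:5]>>COC(=O)C[C:2][O:7][SiH3:5]`. The step drawn here, read from left to right, is a 1,2-shift of silicon from carbon to oxygen in an acylsilane.

What are you looking at on the left? Read the chain from the methyl end. A methoxy group sits on an ester carbonyl carbon, that carbon is joined to a methylene carbon, and the methylene carbon is joined to C2. What does C2 carry? Three neighbours: the methylene carbon, O7 through a double bond, and Si5. Si5 in turn holds three hydrogens and has C2 as its fourth neighbour. O7 has C2 as its one partner, and there is no bond between O7 and Si5 in this molecule. The molecule therefore has two carbonyl groups, the ester one and the acyl one at C2, with the methylene carbon between them. Which of them takes part? The one at C2: no atom of the ester group carries a label, and the ester group is drawn the same on both sides. What has to happen at the reacting atoms? Three atoms carry labels, C2, O7 and Si5. Si5-C2 breaks, Si5-O7 forms, and C2-O7 drops to a single bond. The three hydrogens stay on Si5. And what do you have on the right? The new bond is Si5-O7: O7 now bears C2 and Si5, and C2 bears the methylene carbon and O7 as its two neighbours, a carbene carbon as drawn.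

Barriers from the reactant at its lowest located minimum, in electronic energy, in the gas phase, on geometries optimised at B3LYP-D3(BJ)/def2-SVP. This step's barrier is 32.4 kcal/mol at M06-2X/def2-TZVP and 32.3 kcal/mol at ωB97M-V/def2-TZVP: it moves by -0.1 kcal/mol. For that change the class's median is -0.2 kcal/mol over 77 steps computed alike; eight of ten lie between -0.4 kcal/mol and 0.0 kcal/mol; this step lies inside that span. A small median move, -0.2 kcal/mol: what counts on a next step of this class computed alike is the allowance, 0.2 kcal/mol around the barrier at M06-2X/def2-TZVP with the median added: it held in eight of ten or more of these steps. This step's own sum, 32.2 kcal/mol, misses its barrier at ωB97M-V/def2-TZVP by 0.1 kcal/mol: within the allowance; without the median added the miss is 0.1 kcal/mol; this step is itself among the 77 steps counted.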